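In `C#CC[CH2:1][C:9]#[N:3]>>C#CC[CH2:1][N+:3]#[C-:9]`, you have one bond to make, C1-N3, and one to break, C1-C9. The steps classed with this one are steps that start from one molecule, taken from two public data sets and computed anew; they share one pattern of bonds with it: a carbon-nitrogen bond forms and a carbon-carbon bond breaks. In the steps of one class the same bonds change and the same ones share an atom; the members have at most 10 non-hydrogen atoms. What are you looking at in the reactant? It is `C#CC[CH2:1][C:9]#[N:3]`, a nitrile: an open chain of five carbons with a terminal alkyne at one end and a cyano group at the other. Which atoms react? Three of them, and you can read them straight from the labels. C1 is a methylene carbon; it carries two hydrogens, and its other carbon neighbour is a second methylene group, which bears the alkyne. C9 is the nitrile carbon, bonded to C1 and joined by a triple bond to N3. N3 closes the chain, and it bears no hydrogen and no formal charge. The three reacting atoms lie in a row, C1 then C9 then N3, so the new bond joins the two ends of that row. What do you have in the product? It is `[C-:9]#[N+:3][CH2:1]CC#C`, an isocyanide: C1 now bears N3 in place of C9, N3 carries a formal positive charge, and C9, bonded to N3 alone, carries a formal negative charge. On geometries from B3LYP-D3(BJ)/def2-SVP throughout: electronic energies in the gas phase, with barriers from the minimum at the reactant end of the path. -5.3 kcal/mol: by so much this step's barrier moves from B3LYP-D3(BJ)/def2-SVP, 63.7 kcal/mol, to ωB97M-V/def2-TZVP, 58.4 kcal/mol. Over 297 steps of the class, computed alike, that change has a median of -1.9 kcal/mol; its middle eight tenths run from -5.2 kcal/mol to +5.7 kcal/mol: this step lies under the lower end of that span. Here the allowance outweighs the class's median move, -1.9 kcal/mol; for a next step of this class computed alike, add the class's median to its barrier at B3LYP-D3(BJ)/def2-SVP and allow 7.6 kcal/mol either way for the barrier at ωB97M-V/def2-TZVP: in the class itself that held for eight of ten or more of the steps. On this step itself the barrier at B3LYP-D3(BJ)/def2-SVP lies 5.3 kcal/mol from the one at ωB97M-V/def2-TZVP; the median added brings it to 61.8 kcal/mol, 3.4 kcal/mol away: within the allowance; the allowance is the greater distance from the median to an end of the span, so a step past the end nearer the median may still lie within it. The 297 steps counted include this step.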